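A first look goes to one drawing: `c12cc(cc(O)c1C[C@@H](O)[C@H](O2)c1cc(O)c(O)c2c([c:3]([cH:8]ccc21)[O:4][CH2:6][CH:7]=[CH2:2])=O)O>>[C@@H]1(O)Cc2c(O[C@@H]1c1c3C=C[C@H:8]([CH2:2][CH:7]=[CH2:6])[C:3](C(=O)c3c(c(O)c1)O)=[O:4])cc(O)cc2O`.

The forecaster thought of an allyl group shifting from oxygen to carbon in a single step. It pictured the ring double bond between C3 and C8 as the vinyl part of that shift.

Read left to right, the step is the Claisen rearrangement of an allyl aryl ether.

As drawn, C6-O4 breaks and C2-C8 forms. In the product C3 carries O4 as a carbonyl group beside the ring's other carbonyl group, C3-C8 is a single bond, and C8 carries a hydrogen and the allyl group, whose double bond has moved from C2-C7 to C6-C7.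

What should the barrier be? The forecaster reasoned from the allyl ether of a phenol as the closest comparison. It reasoned that such a ring would give up real stabilization at the saddle point. The seven-membered ring here should have less to give up, so the barrier should be lower than in that comparison. The forecaster judged the fused benzene ring and the flavan-type substituent to be spectators. It argued that two carbonyl groups side by side would be an unfavourable dipole arrangement in the product. The reaction should therefore not be strongly downhill. The forecaster judged these points against each other and named one value for the barrier.

How far should the two bonds have changed at the transition state? The forecaster reasoned that bond breaking would run ahead of bond making. C6-O4 should be clearly stretched there. C2-C8 should remain long. The forecaster reasoned that the electron-poor ring would make the oxygen a reasonable leaving end.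

OrbMol v2 (a neural network potential) provided both energies and geometries.

The scale is gas-phase electronic energy, from the path's first minimum.

How high is the barrier, then? The calculated step has a 32.5 kcal/mol barrier. The blind guess of 31.0 kcal/mol for the barrier turned out 1.5 kcal/mol too low. The barrier rests on one starting conformer.

And the balance between reactant and product? The calculation finds a reaction energy of -8.9 kcal/mol, from one end of the path to the other.

What do the bonds look like at the transition state? GFN2-xTB supplied the bond orders, of Wiberg's kind. Within the allyl fragment the optimised structure has C7-C6 with a bond order of 1.41 in the transition structure and C2-C7 with a bond order of 1.52. Around C3 the ring shows C3-C8 with a bond order of 1.33 and O4-C3 with a bond order of 1.43.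

What of the breaking bond, C6-O4? This bond shows a C6-O4 length of 1.44 Å at the reactant end. The optimised geometry then has C6-O4 with a bond order of 0.39 at the saddle and a C6-O4 distance of 1.97 Å at the saddle. The forecast of 2.05 Å for C6-O4 turned out 0.08 Å too long.

Now the forming bond, C2-C8. The new bond has C2-C8 of length 1.54 Å in the path's last minimum. Beside it stand C2-C8 with a bond order of 0.32 in the transition state and a C2-C8 distance of 2.22 Å in the transition state. The forecast of 2.30 Å for C2-C8 ended up 0.08 Å too long. The potential stands in for ωB97M-V/def2-TZVPD. One shift fitted to DFT on like steps lowered the energy of the saddle point by three tenths of a kcal/mol.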